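Start at the reactant end of the path, with every bond of the bicycle in place, and trust only the drawing: `FC(F)(F)[C:3]1=[C:5](C(F)(F)F)[C@:8]2(c3ccccc3Cl)O[C@H:4]1[CH:2]=[CH:6]2>>FC(F)(F)[c:3]1[c:5](C(F)(F)F)[c:8](-c2ccccc2Cl)o[cH:4]1.[CH:6]#[CH:2]`. The step drawn here, read from left to right, is a retro-Diels-Alder loss of an alkyne from a 7-oxanorbornadiene to a furan.

Read the atoms one at a time. C8 and C4 are the two bridgeheads, and the oxygen atom links them. C8 carries the chlorophenyl ring and no hydrogen; C4 carries one hydrogen. From C8 one bridge runs through C5 and C3 to C4. Each of these two bridge carbons bears a trifluoromethyl group, and they share a drawn double bond. The other bridge runs through C6 and C2 to C4. These two carbons bear hydrogen alone, and they share the second drawn double bond.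

Two bonds break as drawn: C8-C6 and C4-C2. Atoms C2 and C6 leave as the alkyne `[CH:6]#[CH:2]`, in which C2-C6 is drawn as a triple bond. The remainder is the furan `FC(F)(F)[c:3]1[cH:4]o[c:8](-c2ccccc2Cl)[c:5]1C(F)(F)F`, and the oxygen atom stays bonded to C4 and C8. In that ring C8-C5 and C3-C4 gain double-bond character, and C5-C3 drops to a single bond.

Drawings give atoms and lines; lengths and energies have to come from the calculation. What follows is electronic energy at B3LYP-D3(BJ)/def2-SVP in the gas phase wherever nothing else is named, with each barrier counted from the minimum at the reactant end of the path, and the bond orders are of Wiberg's kind, in the IAO basis.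

How long are C8-C6 and C4-C2, and what bond order does each carry? 4% into the stretch of the path in which the bonds change, the electronic energy at B3LYP-D3(BJ)/def2-SVP in the gas phase stands at 6.7 kcal/mol above the minimum at the reactant end of the path; C8-C6 is 1.71 Å long (bond order 0.87), C4-C2 is 1.58 Å long (0.93).

Where along the stretch does the transition state lie, and how far have the bond changes come there? The transition state lies at 52% of the stretch of the path in which the bonds change, and judged by how far the bond changes have come, the transition state is central. The path runs in one stage.

How high is the climb? It comes out as a 32.7 kcal/mol barrier in electronic energy above the minimum at the reactant end of the path at B3LYP-D3(BJ)/def2-SVP in the gas phase. Beside it stands a 38.4 kcal/mol barrier in electronic energy above the minimum at the reactant end of the path at ωB97M-V/def2-TZVP//B3LYP-D3(BJ)/def2-SVP in the gas phase.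

And beyond the transition state, how much remains of C8-C6 and C4-C2? 76% into the stretch of the path in which the bonds change, the electronic energy at B3LYP-D3(BJ)/def2-SVP in the gas phase stands at 25.1 kcal/mol above the minimum at the reactant end of the path; C8-C6 is 2.43 Å long (bond order 0.12), C4-C2 is 2.31 Å long (0.16). The point at 76% of that stretch is not the path's end: its energy stands 21.8 kcal/mol above the minimum at the product end of the path. The calculation finds a reaction energy in electronic energy between the minima at the two ends of the path at B3LYP-D3(BJ)/def2-SVP in the gas phase that comes to 3.3 kcal/mol.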